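Note to self: how far can the median barrier of a class stand in for one of its members? This is a worked case to come back to, told from the drawings onward.

The reactant is `[H]/[N:5]=[CH:1]/NC(=O)NC`. C1 is the carbon of an imine unit: it is double-bonded to N5, carries H1, and is attached through a nitrogen to a urea fragment that ends in a methyl group on nitrogen. N5 carries one hydrogen of its own. The product is `CNC(=O)N[C-:1]=[NH2+:5]`. The urea side is drawn unchanged. What differs is where H1 sits: C1-H1 breaks and N5-H1 forms. That leaves C1 without hydrogen and with a formal negative charge, while N5 now holds two hydrogens and a formal positive charge. H1 moves between two atoms that are bonded to one another, so the reacting atoms at the transition state form a ring of three atoms: C1, N5 and H1.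

How high is the climb for a hydrogen hop of that shape? A convention is needed before the energies: what follows is electronic energy at ωB97M-V/def2-TZVP on geometries from B3LYP-D3(BJ)/def2-SVP in the gas phase wherever nothing else is named, with each barrier counted from the minimum at the reactant end of the path. For this reaction the calculation finds a barrier of 80.2 kcal/mol in electronic energy above the minimum at the reactant end of the path at ωB97M-V/def2-TZVP//B3LYP-D3(BJ)/def2-SVP in the gas phase. The product end of the path comes with a reaction energy of 29.8 kcal/mol in electronic energy between the minima at the two ends of the path at ωB97M-V/def2-TZVP//B3LYP-D3(BJ)/def2-SVP in the gas phase.

Now pretend that I had none of this and only a card of related reactions. What makes them one class, and over which reactions is the card counted?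

The members of the class share this much: N5-H1 forms, C1-H1 breaks, and C1-N5 changes its bond order, from one reactant molecule, in the data set of Grambow, Pattanaik and Green, computed anew at B3LYP-D3(BJ)/def2-SVP. Nothing else is shared by rule. The numbers of the class are counted over 52 of the reactions of this class from the data set of Grambow, Pattanaik and Green that we have computed anew, drawn by lot, each with a path of our own that joins its two ends.

The anchor is a median barrier of the class of 75.6 kcal/mol in electronic energy above the minimum at the reactant end of the path. Toward the bottom of the spread the card has a 10th-percentile barrier of the class of 64.9 kcal/mol. For the energy change from end to end it has a median reaction energy of the class of 51.0 kcal/mol in electronic energy. Keep in mind that the median is a number of the card and not this reaction's own barrier.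

What does the card say for my case when my case is taken out of the count? Here the class card's estimate of 75.3 kcal/mol for the barrier in electronic energy above the minimum at the reactant end of the path at ωB97M-V/def2-TZVP//B3LYP-D3(BJ)/def2-SVP in the gas phase, made without this reaction, came out 4.9 kcal/mol too low. How good is the card at this game over its own set? The yardstick is a mean absolute error of 8.9 kcal/mol for the card's own estimate of the barrier in electronic energy (the median of the other members), each member left out in turn.

Last, the geometry of the saddle point, asked the same way. Where does H1 sit between C1 and N5? The card holds a median N5-H1 length of 1.18 Å at the transition states of the class and a median C1-H1 length of 1.39 Å. For the forming bond, the class card's estimate of 1.18 Å for N5-H1 at the transition state, made without this reaction, came out 0.12 Å too short. For the breaking bond, the class card's estimate of 1.39 Å for C1-H1 at the transition state, made without this reaction, came out 0.11 Å too long. The optimised saddle point itself has N5-H1 at 1.30 Å and C1-H1 at 1.28 Å at the transition state. On its place along the path, the saddle point is central.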